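`CCO[CH2:3][C:9](=O)[CH:6]=[N+:5]=[N-:1]>>CCO[CH2:3][CH:6]=[C:9]=O.[N:5]#[N:1]`

`O=[C:9]([CH:6]=[N+:5]=[N-:1])[CH2:3]C1OCCO1>>[N:1]#[N:5].O=[C:9]=[CH:6][CH2:3]C1OCCO1`

One class holds both reactions shown: taken from left to right as drawn, either one is a Wolff rearrangement.

Notes to self: the ethoxy member and the 1,3-dioxolan-2-yl member share one reacting core, and every label here means the same atom in both. On the left-hand side stands one molecule: a ketone whose carbonyl carbon C9 is bonded to C3 and to C6, where C6 carries a hydrogen and the diazo unit, N5 then N1. On the right-hand side stand two molecules, a ketene and dinitrogen. In the ketene, C6 is bonded to C3 and to C9, and C9 carries the oxygen. Dinitrogen is N5 and N1 alone. New on the right-hand side: the C3-C6 bond. Gone from it: the C3-C9 bond and the C6-N5 bond. C9-C6 rises to a double bond, and N5-N1 stands as a triple bond in the product. The one group that changes stands on C3: ethoxy in the ethoxy member, joined through its oxygen, and 1,3-dioxolan-2-yl in the 1,3-dioxolan-2-yl member, joined through the ring carbon that bears both oxygens. That ring has five atoms. So on each side the changed group sits directly on an atom whose bonds change: on C3 bonded to C9 at left, on C3 bonded to C6 at right.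

Both reaction energies are defined alike: the difference between the separate, relaxed molecules of the two sides, with the left-hand side subtracted; only the level changes; the reaction energies stay electronic and in the gas phase; the four numbers rest on the structures optimised at B3LYP-D3(BJ)/def2-SVP; reaction energies are ranked with their signs, the more negative being the lower, and not ranked at 1.0 kcal/mol or less apart. At B3LYP-D3(BJ)/def2-SVP the ethoxy member shows a reaction energy of -22.2 kcal/mol, the 1,3-dioxolan-2-yl member one of -23.7 kcal/mol: a difference of 1.5 kcal/mol, and the 1,3-dioxolan-2-yl member lies lower. For the reaction energy at B3LYP-D3(BJ)/def2-TZVP the calculation returns -28.5 kcal/mol for the ethoxy member and -28.7 kcal/mol for the 1,3-dioxolan-2-yl member; with a difference of 0.2 kcal/mol no lower member is named. The difference, the 1,3-dioxolan-2-yl member's reaction energy less the ethoxy member's, is what a formal exchange would cost or give: the 1,3-dioxolan-2-yl member's reaction forwards together with the ethoxy member's backwards. Putting B3LYP-D3(BJ)/def2-TZVP in place of B3LYP-D3(BJ)/def2-SVP shifts the ethoxy member's reaction energy by -6.3 kcal/mol and the 1,3-dioxolan-2-yl member's by -5.0 kcal/mol; that takes the difference from -1.5 kcal/mol to -0.2 kcal/mol: a change of 1.3 kcal/mol. The count for this class covers 135 pairs built from 108 reactions: this change of level shifts a reaction energy by 5.7 kcal/mol and the difference within a pair by 0.4 kcal/mol, median sizes; in eight pairs out of ten the difference changes by at most 0.8 kcal/mol; for the 63 pairs that can be ranked at B3LYP-D3(BJ)/def2-SVP, the ranking at B3LYP-D3(BJ)/def2-TZVP is the same in 53, reversed in none and too close to call in 10; this pair is one of the pairs counted for the class. For a pair of the class that was not counted, take the difference at B3LYP-D3(BJ)/def2-TZVP to be its value at B3LYP-D3(BJ)/def2-SVP: within 0.8 kcal/mol of that value eight times out of ten; the ranking is kept in 53 of 63 ranked pairs; a difference changes by 0.4 kcal/mol in the median, a reaction energy on its own shifts by 5.7 kcal/mol: at least twice as much; the accuracy of either level is not what these counts test. Carried over unchanged, this pair's difference would be off by 1.3 kcal/mol, outside the 0.8 kcal/mol allowed; at B3LYP-D3(BJ)/def2-SVP the lower reaction energy belongs to the 1,3-dioxolan-2-yl member; at B3LYP-D3(BJ)/def2-TZVP the call is too close.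

How often such an estimate holds was counted on some computed cases of the class; for further cases it may hold less often.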